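At the reactant end of the path, each bond stands as drawn on the left of this reaction: `COC(=O)[N-:2][N+:7](C)=[CH2:6].CCOC(=O)[C:1]#[CH:8]>>CCOC(=O)[C:1]1=[CH:8][N:2](C(=O)OC)[N:7](C)[CH2:6]1`.

The step drawn here, read from left to right, is a 1,3-dipolar cycloaddition of an azomethine imine to an alkyne.

The case repays a close reading of the structures. In `[CH2:6]=[N+:7](C)[N-:2]C(=O)OC`, N2 bears a formal negative charge and the methoxycarbonyl group, and it is joined to N7. N7 bears a formal positive charge and a methyl group, and it is doubly bonded to C6, a methylene end. In `[CH:8]#[C:1]C(=O)OCC`, C1 and C8 are joined by a triple bond; C8 carries the terminal hydrogen and C1 carries the ethyl ester group.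

On the right of the reaction, C6 is bonded to C1 and N2 is bonded to C8. Two bonds form, then: C6-C1 and N2-C8. C6-N7 drops to a single bond, and C1-C8 is drawn as a double bond. The product `CCOC(=O)[C:1]1=[CH:8][N:2](C(=O)OC)[N:7](C)[CH2:6]1` holds a five-membered ring. That ring runs from C1 through C8, N2, N7 and C6 back to C1. N2 keeps the methoxycarbonyl group, N7 keeps the methyl group and C1 keeps the ester group, and the formal charges on N2 and N7 are gone.

For the discussion of the path, unless the sentence names something else, read every energy as electronic energy at B3LYP-D3(BJ)/def2-SVP in the gas phase and every barrier as measured from the complex of the two partners. Throughout, by bond order is meant the Wiberg bond order in the IAO basis.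

The pairs of atoms to watch are C6 with C1 and N2 with C8. For these atoms, once 2% of the stretch of the path in which the bonds change lies behind, the electronic energy at B3LYP-D3(BJ)/def2-SVP in the gas phase has come to 2.9 kcal/mol above the complex of the two partners; C6-C1 measures 2.86 Å (bond order 0.05), N2-C8 measures 2.47 Å (0.10).

Where does the transition state lie? 30% of the stretch of the path in which the bonds change lies before the transition state.

How high does it stand? The calculation assigns it a barrier of 5.9 kcal/mol at B3LYP-D3(BJ)/def2-SVP in the gas phase, in electronic energy, above the complex of the two partners. Beside this figure stands a barrier of 8.7 kcal/mol at ωB97M-V/def2-TZVP//B3LYP-D3(BJ)/def2-SVP in the gas phase, in electronic energy, above the complex of the two partners.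

What do the two pairs of atoms show at the transition state? Once 30% of the stretch of the path in which the bonds change lies behind, the electronic energy at B3LYP-D3(BJ)/def2-SVP in the gas phase has come to 5.9 kcal/mol above the complex of the two partners; C6-C1 measures 2.45 Å (bond order 0.20), N2-C8 measures 2.09 Å (0.33).

How is the transition state to be graded? Early or late is judged here by the bond orders: on average the two forming bonds have come 24% of their way at the transition state (early under 40%, late over 60%), which makes it early; the place on the way, in per cent of the stretch, is a second measure.

The path runs in one stage.

Past the transition state, the atoms to look at are once again C6 and C1, then N2 and C8. On this side of the saddle point, once 99% of the stretch of the path in which the bonds change lies behind, the electronic energy at B3LYP-D3(BJ)/def2-SVP in the gas phase has come to 50.7 kcal/mol below the complex of the two partners; C6-C1 measures 1.53 Å (bond order 0.96), N2-C8 measures 1.42 Å (1.07).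

The path goes on beyond the point at 99% of that stretch: the energy there is still 16.4 kcal/mol above the minimum at the product end of the path. The step as drawn carries a reaction energy of -67.1 kcal/mol at B3LYP-D3(BJ)/def2-SVP in the gas phase, in electronic energy, between the minima at the two ends of the path.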